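`CC(C)/[CH:1]=[S+:9]/[O-:8].COC(=O)[CH:3]=[CH2:6]`

We begin with the ring of five atoms in which the bonds change: C1, S9 and O8 from one partner, C3 and C6 from the other. Let us write the reaction on the board, with those labels on the atoms: `CC(C)/[CH:1]=[S+:9]/[O-:8].COC(=O)[CH:3]=[CH2:6]>>COC(=O)[C@@H:3]1[O:8][S:9][C@@H:1](C(C)C)[CH2:6]1`. The step drawn here, read from left to right, is a 1,3-dipolar cycloaddition of a sulfine (a thiocarbonyl oxide) to an alkene.

Take the left side. In `CC(C)/[CH:1]=[S+:9]/[O-:8]`, C1 carries one hydrogen and the isopropyl group, and it is doubly bonded to S9. S9 carries the formal positive charge and holds O8, which carries the formal negative charge. In `COC(=O)[CH:3]=[CH2:6]`, C3 carries one hydrogen and the ester group, and it is doubly bonded to C6, a methylene end.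

Now the right side, `COC(=O)[C@@H:3]1[O:8][S:9][C@@H:1](C(C)C)[CH2:6]1`. Reading around its ring, we go from C3 to O8, to S9, to C1, to C6 and back to C3. The ester group stays on C3 and the isopropyl group stays on C1. The formal charges on S9 and O8 are gone. Two bonds form, C1-C6 and O8-C3. C1-S9 drops to a single bond, and C6-C3 drops to a single bond.

We now walk the path from the reactant end to the product end and take the questions as they arise. What follows is electronic energy at B3LYP-D3(BJ)/def2-SVP in the gas phase wherever nothing else is named, with each barrier counted from the complex of the two partners. The bond orders are of Wiberg's kind, in the IAO basis.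

Our eyes go to C1 and C6, and to O8 and C3. 3% into the stretch of the path in which the bonds change, the electronic energy at B3LYP-D3(BJ)/def2-SVP in the gas phase stands at 5.9 kcal/mol above the complex of the two partners; C1-C6 is 2.65 Å long (bond order 0.07), O8-C3 is 2.66 Å long (0.05).

The transition state in the calculation is exo, with the ester carbonyl group s-cis to the reacting C6-C3 double bond. How high is the barrier on this path? Over this path the calculation finds a barrier of 14.4 kcal/mol in electronic energy above the complex of the two partners at B3LYP-D3(BJ)/def2-SVP in the gas phase. Beside it stands a barrier of 22.4 kcal/mol in electronic energy above the complex of the two partners at ωB97M-V/def2-TZVP//B3LYP-D3(BJ)/def2-SVP in the gas phase.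

Where on the path does the transition state lie? The transition state lies at 45% of the stretch of the path in which the bonds change. Judged by how far the bond changes have come, the transition state is early.

How many stages does the path have? The path has a single stage.

Do C1-C6 and O8-C3 change together, or one after the other? Along the path C1-C6 changes before O8-C3. C1-C6 is half changed at 46% of the stretch of the path in which the bonds change, and O8-C3 is half changed at 63% of that stretch.

The atoms to look at now are C1 and C6, and O8 and C3, once more. 100% into the stretch of the path in which the bonds change, the electronic energy at B3LYP-D3(BJ)/def2-SVP in the gas phase stands at 23.2 kcal/mol below the complex of the two partners; C1-C6 is 1.55 Å long (bond order 0.99), O8-C3 is 1.58 Å long (0.88).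

The point at 100% of that stretch is not the path's end: its energy stands 9.7 kcal/mol above the minimum at the product end of the path. The calculation gives a -32.9 kcal/mol reaction energy in electronic energy between the minima at the two ends of the path at B3LYP-D3(BJ)/def2-SVP in the gas phase. Oxidised sulfur needs a larger basis than def2-SVP. On the same geometries the more reliable ωB97M-V/def2-TZVP gives this step a reaction energy of -28.2 kcal/mol.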